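The case begins at the four-membered ring of `CC(C)C[C@:8]1(C)[CH:5]=[CH:1][C:2]1=O`. C8, a ring carbon that carries no hydrogen, bears a methyl group and an isobutyl group and is drawn as a stereocentre. C8 is bonded to C2, the carbonyl carbon, and to C5. The remaining ring atoms, C5 and C1, each carry one hydrogen and share the ring's carbon-carbon double bond. The reacting atoms therefore run in an unbroken chain around the ring, with the substituents of the chain concentrated on C8.

The step, with its reacting atoms labelled, is `CC(C)C[C@:8]1(C)[CH:5]=[CH:1][C:2]1=O>>CC(C)C/[C:8](C)=[CH:5]\[CH:1]=[C:2]=O`. As drawn, from left to right, this step is an electrocyclic ring opening of a cyclobutenone to a vinylketene. One bond breaks, C2-C8, and no new bond joins atoms that were apart. In the product as drawn, C5-C8 and C2-C1 are double bonds, C1-C5 is a single bond, and C2 also keeps its oxygen. The methyl and isobutyl groups remain on C8.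

Throughout, the charges are IAO charges and the bond orders are of Wiberg's kind, in the IAO basis, at B3LYP-D3(BJ)/def2-SVP. Several questions are open from the drawing alone. How long is C2-C8 at the saddle point, and how far has its bond order travelled? What orders do the bonds around the ring have there? Does either end of the breaking bond take on charge? How high is the barrier, and where does the step end?

In the calculation, the reactant has C2-C8 measuring 1.58 Å at the reactant end of the path, and the optimised saddle point has C2-C8 measuring 2.12 Å at the transition state. That structure has a bond order of 0.40 for C2-C8, and C2-C8 has covered 59% of the way to its product bond order. Around the ring, the transition state shows a bond order of 1.34 for C2-C1, a bond order of 1.32 for C5-C8 and a bond order of 1.42 for C1-C5.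

Now the two ends of the breaking bond. The carbonyl carbon has a charge of 0.37 e on C2 at the reactant end of the path and a charge of 0.38 e on C2 at the transition state. The other end has a charge of -0.01 e on C8 at the reactant end of the path and a charge of -0.04 e on C8 at the transition state.

Where does this structure lie between the two minima? Along the reaction coordinate, the transition state is central. As for the course of the path, the path runs in one stage.

The energies remain. Here, energies are given in electronic energy at B3LYP-D3(BJ)/def2-TZVP//B3LYP-D3(BJ)/def2-SVP in the gas phase, unless something else is named, and a barrier is counted from the minimum at the reactant end of the path. The calculation assigns the step a barrier above the minimum at the reactant end of the path, in electronic energy at B3LYP-D3(BJ)/def2-TZVP//B3LYP-D3(BJ)/def2-SVP in the gas phase that comes to 25.3 kcal/mol. The step closes with a reaction energy between the minima at the two ends of the path, in electronic energy at B3LYP-D3(BJ)/def2-TZVP//B3LYP-D3(BJ)/def2-SVP in the gas phase that comes to -9.2 kcal/mol.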